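`[O:7]=[C:6]([O:1][CH2:5]c1ccccc1)[N:4]1[C@H:3](C(=O)N2CSC[C@H]2C=O)CS[CH2:2]1`

A: Start and end share every bond: a sulfur ring holding N4, C2 and C3, a carbonyl on C3 leading to the nitrogen of another sulfur ring with its aldehyde, and the benzyloxy carbonyl on N4. The drawing serves for both: `[O:7]=[C:6]([O:1][CH2:5]c1ccccc1)[N:4]1[C@H:3](C(=O)N2CSC[C@H]2C=O)CS[CH2:2]1`

B: The moving part is C6-N4, the link from the ring nitrogen to the carbonyl carbon that bears O7 and O1. The benzyl group hangs from O1 through C5, and C2 and C3 flank N4 within the ring. The motion is a turn around the carbon-nitrogen bond of a carbamate.

A: Where do the figures come from?

B: Behind both geometries and energies stands the neural network potential OrbMol v2.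

A: Tell the blind forecast first.

B: The forecaster began with N4, whose electrons were shared with the carbonyl at C6, and reasoned that turning the bond through a right angle would break that overlap and leave a twisted, pyramidalised N4 at the saddle. O1 also donated into C6, which weakened the sharing and pointed to a moderate barrier. The ring sulfur pulled density from N4 through C2, the acyl group on C3 withdrew further, and the forecaster trimmed the estimate a little for this poorer donor. The ring held C2 and C3 back, which left little strain in the planar forms and offered little relief at the saddle. The two planar forms differed only in which ring carbon faced O7, and neither position looked severely hindered, which placed them near each other in energy. A folded contact seemed to favour the start, and the forecaster put the end slightly above it for losing part of that contact. The bond was taken to stretch at the saddle as its partial double character went.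

A: And the calculation?

B: Counting starts at the first minimum, with gas-phase electronic energy. It gives a 17.0 kcal/mol barrier. The path was followed from one initial conformer. The guess of 14.5 kcal/mol for the barrier proved 2.5 kcal/mol too low.

A: How does the step end?

B: The second minimum sits 3.3 kcal/mol above the first. On end minus start the forecaster named 0.5 kcal/mol, which is 2.8 kcal/mol too low. That leaves 13.7 kcal/mol for the reverse step.

A: What happens at the bond itself?

B: C6-N4 moves from 1.36 Å through 1.43 Å at the saddle to 1.40 Å. The guess of 1.43 Å for the axis at the saddle point met the computed value. At the transition state C6-O7 stands at 1.21 Å; it is 1.22 Å in the form it leaves and 1.20 Å in the form it reaches. The total of the bond angles around N4 is 353° in the form it leaves, about 335° at the transition state and 340° in the form it reaches.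

A: And the ring carbons?

B: C3 and C2 trade places: C3 is on the side of O7 in the form it leaves, C2 in the form it reaches. At the saddle point the torsion O7-C6-N4-C2 comes to 46°; it is about 160° in the form it leaves and about 30° in the form it reaches. The torsion O7-C6-N4-C3 reads -76° in the transition state, against about 15° in the form it leaves and about 155° in the form it reaches. At the saddle point C3 and C2 straddle the carbonyl plane and lean toward O7. The departure from flat about C6-O1 reads about 5° in the transition state, against about 5° in the form it leaves and about 0° in the form it reaches.

A: Is this the only path for the turn?

B: Just one of the two ways over the top was computed.

A: How far do these energies reach?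

B: The potential approximates ωB97M-V with def2-TZVPD.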